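On seeing `N#CC[CH:4]=[CH2:10].C1CCC([C:1](=[O:3])[O:2][OH:5])C1>>N#CC[C@@H:4]1[CH2:10][O:5]1.C1CCC([C:1]([OH:3])=[O:2])C1`, the forecaster thought of an electrophilic oxygen travelling from a peracid to a terminal alkene.

The step drawn here, read from left to right, is an epoxidation of an alkene by a peracid (the Prilezhaev reaction).

Partner A is `[CH2:10]=[CH:4]CC#N`, which bears C4 and C10, and partner B is `[O:3]=[C:1]([O:2][OH:5])C1CCCC1`, which bears C1, O2, O3, O5 and H5.

Read the drawing with me before any number comes in. On partner A, C4 is the internal alkene carbon, bonded to the methylene that carries the cyano group, and C10 is the methylene end. On partner B, O5 is the outer peroxide oxygen and carries H5. O2 joins O5 to C1, and O3 is the carbonyl oxygen on C1. What has to change? C10-O5 and C4-O5 form, and H5-O3 forms as well. O5-O2 breaks, and so does O5-H5. The products are `N#CC[C@@H]1CO1`, which holds a three-membered ring, and `O=C(O)C1CCCC1`, a carboxylic acid.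

Now put yourself in the forecaster's place. How high should the climb be? The forecaster reasoned that the cyano group would pull electron density inductively from the double bond. That should make the alkene a poorer nucleophile toward the oxygen, and it expected a barrier a little above that of a simple alkyl-substituted alkene.

Where would O5 stand at the saddle point? The forecaster pictured an asymmetric approach, with O5 closer to C10 than to C4. It argued that C10 would be easier to reach and that positive charge would sit better on C4. What about the proton? The forecaster expected its transfer to trail the oxygen transfer, so that O5-H5 would be stretched only slightly. And the overall look of the saddle point? The forecaster judged that a strongly exothermic oxygen transfer should have an early transition state, on the reactant side of the path.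

Now let us open the calculation. Energies are given in electronic energy at ωB97M-V/def2-TZVP//B3LYP-D3(BJ)/def2-SVP in the gas phase and a barrier is counted from the separated molecules, unless something else is named.

Start with the two ends of the step, where the calculation places a reaction energy of -48.5 kcal/mol between the separate, relaxed molecules of the two sides, in electronic energy at ωB97M-V/def2-TZVP//B3LYP-D3(BJ)/def2-SVP in the gas phase.

How high is the pass between them? A first figure is a 15.8 kcal/mol barrier above the separated molecules, in electronic energy at B3LYP-D3(BJ)/def2-SVP in the gas phase.

The main figure is a 28.0 kcal/mol barrier above the separated molecules, in electronic energy at ωB97M-V/def2-TZVP//B3LYP-D3(BJ)/def2-SVP in the gas phase.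

The blind forecast of 17.0 kcal/mol for the barrier in electronic energy above the separated molecules at ωB97M-V/def2-TZVP//B3LYP-D3(BJ)/def2-SVP in the gas phase proved 11.0 kcal/mol too low.

How does the climb divide between the partners? The 2.8 kcal/mol of electronic energy to distort partner A, the 29.3 kcal/mol of electronic energy to distort partner B and the electronic interaction energy of -16.3 kcal/mol between them add up to the barrier of 15.8 kcal/mol in electronic energy above the separated molecules at B3LYP-D3(BJ)/def2-SVP in the gas phase.

Now look at the saddle point itself, which has a single imaginary frequency of 462i cm-1. C4-O5 makes up 34% of the stretching of the several forming and breaking bonds in the imaginary mode, and O5-O2 makes up 31% of the stretching of the several forming and breaking bonds in the imaginary mode.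

Take the contacts of O5 with the alkene. The optimised structure has C10-O5 at 2.13 Å at the transition state.

The forecast of 2.08 Å for C10-O5 proved 0.05 Å too short, which counts as a hit.

The second contact stands at C4-O5 at 1.94 Å. The forecast that O5 would be closer to C10 than to C4 does not hold: it is closer to C4. For scale, the path ends with C10-O5 at 1.43 Å at the product end of the path and C4-O5 at 1.42 Å.

What about the proton? The path opens with O5-H5 at 0.99 Å at the reactant end of the path, and the saddle point has O5-H5 at 1.02 Å at the transition state.

The forecast of 1.02 Å for O5-H5 proved exactly right, which counts as a hit.

Its new contact stands at H5-O3 at 1.55 Å. And the peroxide bond? You start from O5-O2 at 1.43 Å at the reactant end of the path and arrive at O5-O2 at 1.86 Å at the transition state.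

Where has the charge gone by this point? Charges are IAO charges and bond orders are Wiberg bond orders in the IAO basis, at B3LYP-D3(BJ)/def2-SVP. Partner A has given up 0.31 e of charge at the transition state, and partner B has taken up 0.31 e of charge at the transition state. At O2 the charge runs from -0.15 e on O2 at the reactant end of the path to -0.34 e on O2 at the transition state.

So how far has each bond come? C10-O5 has covered 34% of the way to its product bond order, and C4-O5 has covered 40% of the way to its product bond order. O5-O2 has covered 49% of the way to its product bond order, and O5-H5 has covered 15% of the way to its product bond order. The several forming and breaking bonds have made 31% of their change in bond order on average.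

The blind forecast that the transition state would be early holds: the saddle point is early.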